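Notes on `COC(=O)c1c(Sc2cc(OC)c(c([c:7]2)OC[CH:6]=[CH2:3])OC)c2cc(Br)ccc2[nH]1>>O(c1c2[c:7](c(Sc3c([nH]c4c3cc(cc4)Br)C(=O)OC)cc1OC)[CH2:3][CH:6]CO2)C`, groups first. C7 is the ring carbon with the open valence and no hydrogen. One neighbour of C7 carries the allyloxy oxygen, and the other carries the sulfur. Beyond the oxygen-bearing carbon come two methoxy groups on adjacent ring carbons. The sulfur links to a fused bicyclic unit with a methyl ester and a bromine. On the allyl side, C3 is the terminal methylene, bearing nothing but hydrogens, and C6 is the inner alkene carbon, joined to the methylene next to oxygen.

In the drawn product, C3-C7 is a new bond and C3-C6 turns into a single bond. No bond breaks as drawn, and the open valence sits on C6 in the product. As drawn, the step is a closure of a six-membered ring by an aryl radical onto an allyl group.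

What do these two bonds look like at the transition state? How long is the forming bond there, and is C3-C6 closer to its drawn double-bond length or its drawn single-bond length? The computed saddle point shows C3-C7 at 2.36 Å at the saddle point and C3-C6 at 1.34 Å at the transition state. For reference, the drawn double bond appears with C3-C6 measuring 1.32 Å at the start of the path. The other side of the step has C3-C6 measuring 1.48 Å at the path's end and C3-C7 at 1.51 Å at the path's end.

Now the energy questions: how large is the barrier, and where does the step finish? Behind energies and geometries stands OrbMol v2 (a neural network potential). For the energies, the zero is the minimum at the start of the path, with gas-phase electronic energy. The closure of C3-C7 has a 6.2 kcal/mol barrier. For the whole step, the calculation yields a reaction energy of -40.4 kcal/mol from the first minimum to the last. The barrier is that of one initial conformer. The potential stands in for ωB97M-V with def2-TZVPD.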